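`C#[C:4][N@H+:8](C=C)[O-:6]`

Two bonds have to change: O6-C4 forms and N8-C4 breaks. In the starting material `C#[C:4][N@H+:8](C=C)[O-:6]` the nitrogen N8 carries four things: a hydrogen, a vinyl group, the ethynyl carbon C4 and the oxide oxygen O6. N8 is drawn with a positive charge and O6 with a negative one. In `C#[C:4][O:6][NH:8]C=C` both charges are gone, O6 stands between C4 and N8, and the nitrogen keeps its hydrogen and its vinyl group. The ethynyl group has moved from nitrogen to the neighbouring oxygen.

O6 and N8 stay bonded throughout, and C4 is passed from one to the other. At the saddle point the three reacting atoms C4, O6 and N8 form a ring of three atoms. The saddle point and the minima on both sides of it were located at B3LYP-D3(BJ)/def2-SVP; the other levels were then applied to those same structures.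

As somebody who reads such numbers in papers, I have two plain questions. How high is the climb to this three-membered arrangement? And how much does the answer move when the level is changed?

A word on bookkeeping comes before any energy: barriers are counted from the minimum at the reactant end of the path; unless something else is named they are given in electronic energy, in the gas phase, at B3LYP-D3(BJ)/def2-SVP.

For the climb, the calculation gives a barrier of 20.3 kcal/mol in electronic energy above the minimum at the reactant end of the path at B3LYP-D3(BJ)/def2-SVP in the gas phase. With the dispersion term left out, the calculation gives a barrier of 20.1 kcal/mol in electronic energy above the minimum at the reactant end of the path at B3LYP/def2-SVP//B3LYP-D3(BJ)/def2-SVP in the gas phase. The third level gives a barrier of 23.8 kcal/mol in electronic energy above the minimum at the reactant end of the path at ωB97M-V/def2-TZVP//B3LYP-D3(BJ)/def2-SVP in the gas phase.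

What does the step release? The calculation gives a -34.0 kcal/mol reaction energy in electronic energy between the minima at the two ends of the path at B3LYP-D3(BJ)/def2-SVP in the gas phase. Next in the same order stands a -35.0 kcal/mol reaction energy in electronic energy between the minima at the two ends of the path at B3LYP/def2-SVP//B3LYP-D3(BJ)/def2-SVP in the gas phase. The third value is a -28.0 kcal/mol reaction energy in electronic energy between the minima at the two ends of the path at ωB97M-V/def2-TZVP//B3LYP-D3(BJ)/def2-SVP in the gas phase.

Now the movement of the barrier, level by level. Set against B3LYP-D3(BJ)/def2-SVP, B3LYP/def2-SVP//B3LYP-D3(BJ)/def2-SVP moves the barrier, counted from the minimum at the reactant end of the path, by 0.3 kcal/mol, which counts as about the same, both in electronic energy in the gas phase. Set against B3LYP-D3(BJ)/def2-SVP, ωB97M-V/def2-TZVP//B3LYP-D3(BJ)/def2-SVP raises the barrier, counted from the minimum at the reactant end of the path, by 3.5 kcal/mol, both in electronic energy in the gas phase.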